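The bonds change in one ring, the six-membered ring of the reactant in `C[C@H:5]1[CH:7]=[CH:4][CH2:6][S@@:8](=O)[O:1]1>>C/[CH:5]=[CH:7]/[CH:4]=[CH2:6].O=[S:8]=[O:1]`. The step drawn here, read from left to right, is a retro-hetero-Diels-Alder loss of sulfur dioxide from a sultine to a diene. From O1 the ring runs to C5, which bears a methyl group and one hydrogen, on to C7 and C4, joined by a double bond, then to the methylene carbon C6 and to S8, which is bonded to O1 and carries a further, doubly bonded oxygen. C5 and S8 are both drawn as stereocentres. The bonds C6-S8 and C5-O1 break, which opens the ring. C6-C4 and C7-C5 each rise to a double bond, C4-C7 drops to a single bond, and O1-S8 rises to a double bond. New are the open-chain diene `[CH2:6]=[CH:4]/[CH:7]=[CH:5]/C`, with its C7-C5 double bond drawn trans, the methyl group on C5 and a methylene end at C6, and `O=[S:8]=[O:1]`, in which S8 bears two doubly bonded oxygens. In this class one molecule passes through the saddle point; its barriers here are measured from the reactant at its lowest located minimum, at B3LYP-D3(BJ)/def2-SVP, on that level's own geometries and harmonic frequencies, the gas ideal at 1 atm, 298.15 K. The Gibbs free energy of activation is the electronic barrier plus the changes in zero-point energy and thermal enthalpy, plus the entropy term, which is minus the temperature times the change in entropy. This step's barrier is 18.8 kcal/mol in electronic energy and 16.3 kcal/mol in free energy: a correction of -2.5 kcal/mol. A lone molecule gives up neither its translation nor much of its rotation on the way up, so the entropy term stays small: -0.9 kcal/mol. Among 324 steps of this class the correction runs from -2.3 kcal/mol to -1.2 kcal/mol in four cases of five, with -1.9 kcal/mol as its median; the step told here lies under that range. With 1.9 kcal/mol taken off, the electronic barrier met the barrier in free energy within 0.7 kcal/mol in at least four of five counted steps; the same serves for a further step of the class. For this step the median correction gives 16.9 kcal/mol, the computed barrier 16.3 kcal/mol: a gap of 0.6 kcal/mol, inside the margin; the margin is the longer of that range's two sides from the median, so a step beyond the end nearer the median can still lie inside it.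

How often such an estimate holds was counted on some computed cases of the class; for further cases it may hold less often.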